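`C[C:2](C)=[N:7][C:5](O)=[CH2:9]`

Look at the ring of atoms in which the bonds change. It has four members: C2, N7, C5 and C9, and at the saddle point these reacting atoms form a ring of four atoms. You start from the open chain `C[C:2](C)=[N:7][C:5](O)=[CH2:9]`. Read it along the chain with me. C2 carries two methyl groups and is drawn with a double bond to N7. N7 is drawn with a single bond to C5, which bears the hydroxyl group. C5 is drawn with a double bond to the methylene end C9.

What has to happen to reach `C[C:2]1(C)[N:7]=[C:5](O)[CH2:9]1`? The two ends of the chain meet, and C2-C9 forms. C5-C9 drops to a single bond. C5-N7 rises to a double bond. C2-N7 drops to a single bond. One new bond, then, and three bonds that change their order.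

Now for the energies, and you need a convention here: the level is B3LYP-D3(BJ)/def2-SVP in the gas phase and the energies are given in electronic energy, unless something else is named; a barrier is counted from the minimum at the reactant end of the path. The saddle point and the minima on both sides of it were optimised there, and every other level is a single point on those structures.

How high is the climb at the geometry's own level, and what do the other two levels make of it? The calculation gives the three values side by side: with the saddle point and the minima on both sides kept as optimised at B3LYP-D3(BJ)/def2-SVP, the barrier in electronic energy above the minimum at the reactant end of the path in the gas phase comes to 37.3 kcal/mol at B3LYP/def2-SVP, 36.4 kcal/mol at ωB97M-V/def2-TZVP and 36.8 kcal/mol at B3LYP-D3(BJ)/def2-SVP.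

And where does the four-membered product lie against the open chain? With the plain functional the calculation gives a reaction energy of 0.4 kcal/mol in electronic energy between the minima at the two ends of the path at B3LYP/def2-SVP//B3LYP-D3(BJ)/def2-SVP in the gas phase. The geometry's own level gives a reaction energy of 0.3 kcal/mol in electronic energy between the minima at the two ends of the path at B3LYP-D3(BJ)/def2-SVP in the gas phase. The third level gives a reaction energy of -4.1 kcal/mol in electronic energy between the minima at the two ends of the path at ωB97M-V/def2-TZVP//B3LYP-D3(BJ)/def2-SVP in the gas phase.

How much does the barrier move when you change the level? Take the plain functional as your starting case: going from B3LYP-D3(BJ)/def2-SVP to B3LYP/def2-SVP//B3LYP-D3(BJ)/def2-SVP, in electronic energy in the gas phase, moves the barrier, counted from the minimum at the reactant end of the path, by 0.4 kcal/mol, which counts as about the same. Then take the other functional with its own basis set: going from B3LYP-D3(BJ)/def2-SVP to ωB97M-V/def2-TZVP//B3LYP-D3(BJ)/def2-SVP, in electronic energy in the gas phase, moves the barrier, counted from the minimum at the reactant end of the path, by 0.4 kcal/mol, which counts as about the same.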